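`C/[CH:7]=[N+:6](/C)[O-:8].N#C[C:5]#[C:3]C#N>>C[C@H:7]1[N:6](C)[O:8][C:3](C#N)=[C:5]1C#N`

`CC/[CH:7]=[N+:6](/C)[O-:8].N#C[C:5]#[C:3]C#N>>CC[C@@H:7]1[N:6](C)[O:8][C:3](C#N)=[C:5]1C#N`

One class holds both reactions shown: taken from left to right as drawn, either one is a 1,3-dipolar cycloaddition of a nitrone to an alkyne.

The single change between the two structures is the group on C7: a methyl group in the methyl member, an ethyl group in the ethyl member. On the left-hand side of each reaction stand two molecules. One is the nitrone, in which C7 is doubly bonded to N6, N6 carries a positive formal charge and a methyl group, and O8, singly bonded to N6, carries a negative formal charge. The other, common to both members, is the alkyne with a triple bond C5-C3 and a cyano group on each of these two carbons. On the right-hand side stands one molecule, a five-membered ring running C7, N6, O8, C3, C5 and back to C7. Two bonds are new there, C7-C5 and O8-C3. C7-N6 is a single bond on that side and C5-C3 a double bond, and the formal charges on N6 and O8 are gone. The changed group stands directly on an atom whose bonds change: on the left-hand side on C7 of the double bond to N6, on the right-hand side on the ring atom C7, which holds the new bond to C5.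

The reaction energies compared come from the single level B3LYP-D3(BJ)/def2-SVP, for the gas phase; the four numbers rest on the structures optimised at B3LYP-D3(BJ)/def2-SVP, on which the harmonic frequencies are computed at the same level; a reaction energy is, for both members, the difference between the separate, relaxed molecules of the two sides, left-hand side subtracted from right-hand side; two reaction energies within 1.0 kcal/mol of each other are too close to call; otherwise the more negative one is named as the lower; in the free energies the temperature is 298.15 K and each molecule is an ideal gas at 1 atm; two molecules end as one in both reactions: translation and rotation are given up for vibration, a loss of entropy that the free energy counts and the electronic energy does not.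

Taken in electronic energy, the reaction energy is -47.4 kcal/mol in the methyl member's case and -48.3 kcal/mol in the ethyl member's: too close to call, the difference being 0.9 kcal/mol.

In free energy, -32.3 kcal/mol is computed as the reaction energy of the methyl member, -33.7 kcal/mol as that of the ethyl member; the difference comes to 1.4 kcal/mol, and the lower value belongs to the ethyl member.

The difference, the ethyl member's reaction energy less the methyl member's, is itself a reaction energy: that of a formal exchange, the ethyl member's reaction run forwards and the methyl member's run backwards.

The shifts from electronic energy to free energy are +15.1 kcal/mol (the methyl member) and +14.6 kcal/mol (the ethyl member); the difference was -0.9 kcal/mol and becomes -1.4 kcal/mol: a change of 0.5 kcal/mol.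

From 305 reactions of this class 299 pairs were formed and counted: one reaction energy shifts by 16.8 kcal/mol and a pair's difference by 0.5 kcal/mol (median sizes); in eight pairs out of ten the difference changes by 1.1 kcal/mol at most; a lower member is named in electronic energy in 191 pairs; in free energy that member stays lower in 175, gives way in none, and the call is too close in 16; this pair was itself counted.

Given a further pair from this class, the difference in electronic energy serves as the estimate in free energy, to within 1.1 kcal/mol eight times out of ten; the lower member stays the lower in 175 of 191 pairs that can be ranked; one reaction energy alone shifts by 16.8 kcal/mol in the median, at least double the 0.5 kcal/mol of a difference; the accuracy of the harmonic treatment is not what these counts test.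

In this pair the difference changes by 0.5 kcal/mol, within the rule's 1.1 kcal/mol; and a ranking is possible in free energy (the ethyl member lower) but not in electronic energy.

How often such an estimate holds was counted on some computed cases of the class; for further cases it may hold less often.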